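Notes to self on one step: `O=S(=O)(c1ccc(Nc2ncc(c(O[C@@H](C)CC)n2)[CH:4]=[O:2])cc1)N.C1[N:10](/[CH:9]=[CH:3]/C)[C@@H](CC1)[C:5]([OH:11])=O>>n1cc([C@@H:4]([OH:2])[C@H:3](/[CH:9]=[N+:10]2/CCC[C@H]2[C:5](=O)[O-:11])C)c(O[C@@H](C)CC)nc1Nc1ccc(cc1)S(=O)(=O)N`.

The forecaster reasoned that the pyrimidine ring should make the aldehyde carbon C4 unusually electrophilic. It reasoned that the alkoxy and amino groups would return some of that electron density. The enamine was expected to be a strong donor. The forecaster pictured one concerted but asynchronous step, with C3 attacking C4 and H11 moving to O2 in a cyclic arrangement. The main costs should be bringing C3 and C4 together, pyramidalising both centres and beginning charge separation. The forecaster argued that charge separation would be penalised in the gas phase, and it reasoned that the internal proton transfer would offset this by preventing an alkoxide from forming. The forecaster judged the barrier from the balance of these costs against that offset. As C3-C4 shortens, O2 should become strongly basic and pull H11 from the acid. The forecaster reasoned that the carboxylate would be less favourable in the gas phase, so the proton should not be delivered too early. It expected H11 at the saddle to be well into its transfer and close to shared between the two oxygens, and it expected H11 to stay slightly closer to O11. It guessed a length for O2-H11 and a length for H11-O11 from this.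

The drawing shows an addition of a proline enamine to an aldehyde. Both energies and geometries were computed with OrbMol v2 (a neural network potential). Counting starts at the partners' complex, in gas-phase electronic energy.

How high is the step? The step costs a barrier of 17.5 kcal/mol. The blind guess of 11.0 kcal/mol for the barrier lies 6.5 kcal/mol under the calculated value. Next comes a 2.6 kcal/mol reaction energy, from the first minimum to the last. A single arrangement and conformer of the partners was followed, and a lower one is not ruled out.

Now the bonds. The bond orders are Wiberg values, taken from GFN2-xTB. Read off the drawn structures, C4-C3 forms, O2-H11 forms, H11-O11 breaks, C9-C3 falls to a single bond, N10-C9 becomes a double bond and C4-O2 becomes single. In the product N10 carries a formal positive charge and O11 a formal negative charge, and C4 bears a hydroxyl group.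

The new carbon-carbon bond shows C4-C3 of length 1.95 Å at the transition state and a bond order of 0.45 for C4-C3, set beside C4-C3 of length 1.58 Å at the path's product end. The enamine part shows a bond order of 1.34 for C9-C3 in the transition state and a bond order of 1.42 for N10-C9. The aldehyde carbonyl shows a bond order of 1.39 for C4-O2, and the acid group shows a bond order of 1.27 for O11-C5. The proton sits with a bond order of 0.63 for H11-O11 and a bond order of 0.21 for O2-H11.

Last to check are the proton's two lengths. The receiving oxygen O2 comes with an O2-H11 distance of 0.98 Å at the product end of the path and an O2-H11 distance of 1.40 Å in the transition structure. The guess of 1.30 Å for O2-H11 is 0.10 Å shorter than the calculated value. The acid oxygen O11 holds H11 with H11-O11 of length 0.98 Å at the path's start and an H11-O11 distance of 1.06 Å at the saddle. The guess of 1.15 Å for H11-O11 is 0.09 Å longer than the calculated value. The potential was trained to match ωB97M-V with def2-TZVPD. The energy of the saddle point was lowered by three tenths of a kcal/mol, a correction fitted to DFT on similar steps. Zero-point energy is not part of the electronic energies, and a hydrogen moves in this step.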